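Which bonds change in the step `C[Si](C)(C)Oc1ccc[c:4]([N+:5]#[C-:2])c1>>C[Si](C)(C)Oc1ccc[c:4]([C:2]#[N:5])c1`, and what stands at the reacting atoms?

The reacting atoms are C4, N5 and C2: the ring carbon C4 bears N5, and N5 is joined by a triple bond to the terminal carbon C2, with a formal positive charge on N5 and a formal negative charge on C2. As drawn, from left to right, this step is a rearrangement of an isocyanide to a nitrile.

The reactant is a benzene ring with two substituents: the isocyanide group on C4 and a trimethylsilyloxy group meta to it. Its oxygen links the ring to a silicon atom that carries three methyl groups. Both ring neighbours of C4 carry a hydrogen, and one of them stands between C4 and the carbon that bears the oxygen. C2 and N5 have no further substituents. The product is the aryl nitrile: C4 bears C2, C2 is joined by a triple bond to the terminal nitrogen N5, and neither of these two atoms carries a formal charge. On the product side, C4-C2 is the new bond. C4-N5 is gone. One bond forms and one breaks.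

Reaction energies are differences between the reactant and the product, each at its lowest located minimum; all energies are electronic energies in the gas phase; one set of geometries, optimised at B3LYP-D3(BJ)/def2-SVP, serves both levels. This step's reaction energy is -19.3 kcal/mol at B3LYP-D3(BJ)/def2-SVP and -19.8 kcal/mol at ωB97M-V/def2-TZVP; the shift is -0.5 kcal/mol. Within the class, over 192 counted steps, the median shift is -0.5 kcal/mol, with eight of ten between -0.6 kcal/mol and -0.3 kcal/mol; among those counted, this step lies inside that span. For a further step of this class, the class's rule gives its reaction energy at ωB97M-V/def2-TZVP as the one at B3LYP-D3(BJ)/def2-SVP less 0.5 kcal/mol, give or take 0.2 kcal/mol, that span's farthest reach from its median; it is the shift's spread that the margin measures: how near either level comes to the true value is another matter. Worked on this step, -19.3 kcal/mol less 0.5 kcal/mol makes -19.8 kcal/mol: the value at ωB97M-V/def2-TZVP, to the tenth.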